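Notes on this one: `c1(=O)oc(/[CH:5]=[CH:9]/C(=O)C)cc(c1C)OC.[CH:2]1=[CH:3][CH:8]=[CH:1]C1.C(c1cc(C(F)(F)F)cc(NC(NC2CCCCC2)=S)c1)(F)(F)F>>c1(C)c(cc(oc1=O)[C@H:5]1[C@@H:9]([C@@H:2]2[CH:3]=[CH:8][C@H:1]1C2)C(=O)C)OC.FC(F)(c1cc(NC(=S)NC2CCCCC2)cc(C(F)(F)F)c1)F`.

The forecaster thought at once of a single concerted event joining the cyclopentadiene to the alkene of the substrate, with the two new bonds unequal at the saddle point. The forecaster was shown the drawings, the changing bonds, the method and what was asked, but no number. It reasoned that the aryl cyclohexyl thiourea would take no part in bond formation and would activate the ketone through its two nitrogen-bound hydrogens. The forecaster expected C5 to carry the largest orbital coefficient and the most electrophilic character as the carbon beta to the ketone. The pyranone ring on C5 was thought to be a weaker acceptor, so it should only partly compete with the ketone. C9 should gain negative charge as the carbon alpha to the ketone. The forecaster therefore expected C5-C1 to be clearly the shorter forming bond and C9-C2 the longer, and it thought the activated ketone would widen that gap. The ring on C5 might slightly hold that bond back through contact with the diene, so the forecaster judged that the difference would stop short of extreme.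

For the barrier, the forecaster reasoned from opposing effects. Substitution on the alkene and the conjugation lost across the enone and pyranone should raise it, while activation by the thiourea should lower it. The forecaster assumed that the partners would lie in contact before the saddle point, and it reasoned that little attraction would remain to be gained there.

As drawn, the step is a Diels-Alder reaction of an unsaturated carbonyl compound with a thiourea beside it.

Energies next. The scale is gas-phase electronic energy, from the minimum on the reactant side; at the start of the path the molecules lie together as a single complex. Both energies and geometries were computed with the neural network potential OrbMol v2. The potential stands in for ωB97M-V with def2-TZVPD. A small network taught on similar steps at the potential's target DFT level corrected both geometries and energies. The step as a whole carries a reaction energy of -22.4 kcal/mol from the first minimum to the last, with the products together as one complex. For the climb itself, the computation finds a barrier of 16.4 kcal/mol. The blind forecast of 14.0 kcal/mol for the barrier turned out 2.4 kcal/mol too low. One arrangement and conformer of the partners was followed, and a lower one is not ruled out.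

Now the bonds, read off the drawn structures: C5-C1 and C9-C2 form, C5-C9 turns into a single bond, C1-C8 and C3-C2 drop to single bonds, and C8-C3 becomes a double bond. GFN2-xTB supplied the Wiberg bond orders. The old framework carries a bond order of 1.40 for C5-C9 in the transition structure, a bond order of 1.43 for C1-C8 and a bond order of 1.48 for C3-C2. The middle link of the diene shows a bond order of 1.40 for C8-C3. The forming bonds show a bond order of 0.34 for C5-C1 and a bond order of 0.26 for C9-C2. For scale, the new bonds appear as C5-C1 measuring 1.57 Å at the path's product end and C9-C2 measuring 1.57 Å at the path's end.

Then the geometry: the computed structure shows a C5-C1 length of 2.15 Å in the transition state. The guess of 2.08 Å for C5-C1 proved 0.07 Å too short. On the C9 side, the structure shows a C9-C2 length of 2.29 Å at the saddle. The guess of 2.55 Å for C9-C2 lay 0.26 Å too long. Not drawn is a hydrogen bond at the saddle point and at the end, from a hydrogen on nitrogen of the aryl cyclohexyl thiourea to a carbonyl oxygen (two bonds from C9). A hydrogen bond that is not drawn joins another hydrogen on nitrogen of the aryl cyclohexyl thiourea to a carbonyl oxygen (two bonds from C9) at all three points.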